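The forecaster thought at once of a four-membered ring closing between the carbonyl group of `N[C:9](=[O:6])O` and the carbon-carbon double bond of `C/[CH:1]=[CH:3]\N`. What has to be known before anything else? Which bonds change. C3-C9 forms and C1-O6 forms, so the four reacting atoms make a ring, and the product is `C[CH:1]1[O:6][C:9](N)(O)[CH:3]1N`. C3-C1 drops to a single bond, and C9-O6 drops to a single bond.

How well do the two reactants suit each other? The forecaster reasoned that the nitrogen lone pair of the alkene partner would enrich C1, and that C3 would be the end that accepts electrons. The forecaster held that C9 would be the electrophilic carbon of the acid, and that its amino and hydroxyl groups would dull that electrophilicity. To the forecaster the pairing was mismatched, since rich would meet rich and poor would meet poor. It reasoned that no separation of charge would ease the closure, so that both new bonds would have to form in one act. The forecaster concluded that the closure should be costly in itself, and that the mismatch should add to the cost.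

Where would the saddle point lie? The forecaster expected a late one with both new bonds already short, arguing from the costly climb and from a product that it thought only mildly stabilised. The forecaster expected the carbon-oxygen contact to be the closer of the two, reasoning that oxygen should approach more closely at a given degree of bonding and that the carbonyl carbon should be shielded by its two heteroatom groups.

Now the geometry. At the saddle point the calculation gives lengths of 2.00 Å for C3-C9 and 1.95 Å for C1-O6 at the transition state. How much bonding do these distances carry? A convention is needed for that: the charges are IAO charges and the bond orders are of Wiberg's kind, in the IAO basis, at B3LYP-D3(BJ)/def2-SVP on the data set's geometries. The calculation then gives C3-C9 with a bond order of 0.41 at the transition state and C1-O6 with a bond order of 0.34. On how far each has come: C3-C9 has made 44% of its change in bond order, and C1-O6 has made 37% of its change in bond order. For the other two bonds of the ring the calculation gives C3-C1 with a bond order of 1.23 and C9-O6 with a bond order of 1.17. How evenly do the four changes share the work? The calculation gives a synchronicity of 0.91 at the transition state.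

How is the charge spread over the ring? The alkene carbons carry a charge of -0.21 e on C3 at the transition state and a charge of 0.10 e on C1. The carbonyl atoms carry a charge of -0.62 e on O6 and a charge of 0.60 e on C9.

How high is the climb? A word on the energies: what follows is electronic energy at B3LYP-D3/TZVP in the gas phase wherever nothing else is named, with each barrier counted from the separate reactants, each as the data set optimised it on its own. The energies are the RGD1 data set's own, at B3LYP-D3/TZVP; the set assigned the saddle point to this reaction with a trained classifier and reports no path followed from it at a DFT level; bond orders and charges are ours, at B3LYP-D3(BJ)/def2-SVP on the data set's geometries. The calculation gives a barrier of 57.8 kcal/mol in electronic energy at B3LYP-D3/TZVP in the gas phase (above the separate reactants, each as the data set optimised it on its own). For the two sides it gives a reaction energy of 15.8 kcal/mol in electronic energy at B3LYP-D3/TZVP in the gas phase (between the molecules of the two sides, each as the data set optimised it on its own). The way back has a 42.1 kcal/mol reverse barrier in electronic energy at B3LYP-D3/TZVP in the gas phase (above the product as the data set optimised it on its own).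

Now the guesses, one at a time. On the height: the blind forecast of 44.0 kcal/mol for the barrier in electronic energy at B3LYP-D3/TZVP in the gas phase (above the separate reactants, each as the data set optimised it on its own) came out 13.8 kcal/mol too low. On the place of the saddle point: the blind forecast that the transition state would be late does not hold: this is a central transition state. On the carbon-carbon distance: the blind forecast of 2.05 Å for C3-C9 at the transition state came out 0.05 Å too long, which counts as a hit. On the carbon-oxygen distance: the forecast of 1.95 Å for C1-O6 came out exactly right, which counts as a hit. A second calculation, at the more reliable ωB97M-V/def2-TZVP//B3LYP-D3(BJ)/def2-SVP and with each molecule at its lowest located minimum, gives this step a forward barrier of 65.3 kcal/mol.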